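On seeing the structures, the forecaster thought of a four-centre array and expected such a step to be costly. What is there to read? The reactant is `[H]/N=C(\N)C(=C)C(=C)C`, and the products are `C=C(C)N` and `C=C=C=N`. With labels the step is `[H]/N=[C:1](/[C:2](=C)[C:6](=C)C)[NH2:4]>>C=[C:6](C)[NH2:4].C=[C:2]=[C:1]=N`. C6-N4 forms. C2-C6 breaks. C1-N4 breaks. The four atoms N4, C1, C2 and C6 make up the ring of the transition state.

What did the forecaster build on that? The forecaster reasoned that a ring of four reacting atoms would bring no special stabilisation to the saddle point. It reasoned that the cumulated product would be a costly fragment and that the reactant would give up its amidine conjugation. The forecaster argued that the methyl group on C6 and the methylene end on C2 should help a little, but it thought that neither could make up for these costs. The forecaster concluded that the step should be strongly uphill and that the transition state should therefore be late. A late transition state, to the forecaster, would show the new bond from nitrogen to carbon fairly developed and the carbon-carbon bond well stretched. From this it guessed a barrier and two distances.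

What has to be known before any of this can be weighed? The geometry of the saddle point comes up for inspection at once. The calculation gives lengths of 1.54 Å for C6-N4 and 1.97 Å for C2-C6 and 1.56 Å for C1-N4 at the transition state.

Distances alone do not say how far a bond has changed, and a scale is needed for that: bond orders are Wiberg bond orders in the IAO basis and charges are IAO charges, at B3LYP-D3(BJ)/def2-SVP on the data set's geometries. On that scale the calculation gives a bond order of 0.85 for C6-N4 at the transition state and a bond order of 0.47 for C2-C6. For the amino group's old bond it gives a bond order of 0.79 for C1-N4. How far has each bond come? C6-N4 has made 74% of its change in bond order, and C2-C6 has made 54% of its change in bond order. C1-N4 has made 32% of its change in bond order. On the forming bond against the two breaking ones: at the transition state, C6-N4 is further along than C2-C6, and C6-N4 is further along than C1-N4 at the transition state. How evenly do the three bonds share the change? The calculation gives a synchronicity of 0.80 at the transition state, and on average the three forming and breaking bonds stand at 53% of their change in bond order at the transition state.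

Where does the charge sit in the ring? The calculation gives C6 with a charge of 0.14 e and N4 with a charge of -0.25 e.

Now the energies, and a convention has to be fixed for them: the level is B3LYP-D3/TZVP in the gas phase and the energies are given in electronic energy, unless something else is named; a barrier is counted from the reactant as the data set optimised it on its own. The energies are the RGD1 data set's own, at B3LYP-D3/TZVP; the set assigned the saddle point to this reaction with a trained classifier and reports no path followed from it at a DFT level; bond orders and charges are ours, at B3LYP-D3(BJ)/def2-SVP on the data set's geometries. How high is the climb? The calculation gives a 95.1 kcal/mol barrier in electronic energy at B3LYP-D3/TZVP in the gas phase (above the reactant as the data set optimised it on its own). How do the two sides compare? The calculation gives a reaction energy of 48.6 kcal/mol in electronic energy at B3LYP-D3/TZVP in the gas phase (between the molecules of the two sides, each as the data set optimised it on its own). What stands in the way back? The calculation gives a 46.5 kcal/mol reverse barrier in electronic energy at B3LYP-D3/TZVP in the gas phase (above the separate products, each as the data set optimised it on its own).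

That leaves the guesses, one at a time. On the barrier: the blind forecast of 58.0 kcal/mol for the barrier in electronic energy at B3LYP-D3/TZVP in the gas phase (above the reactant as the data set optimised it on its own) came out 37.1 kcal/mol too low. On the new bond to nitrogen: the blind forecast of 1.95 Å for C6-N4 at the transition state came out 0.41 Å too long. On the carbon-carbon bond: the forecast of 2.15 Å for C2-C6 came out 0.18 Å too long. On the look of the saddle point: the blind forecast that the transition state would be late does not hold: the transition state is central.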